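Question: what do the transition state and the barrier of the step `O1C([C:5](C(C(=O)OCC)(C(=O)OCC)C1)=[CH2:6])=O.C[CH:7]C>>C1(OCC(C(=O)OCC)(C(OCC)=O)[C:5]1[CH2:6][CH:7](C)C)=O` look like?

In the substrate, C6 is a methylene carbon joined by a double bond to ring carbon C5. C5 bears the ring carbonyl group, and its other ring neighbour is a quaternary carbon with two ethyl ester groups. The ring of the substrate is a five-membered lactone. In the isopropyl radical, C7 carries two methyl groups and the unpaired electron. One bond forms, C6-C7, and C6-C5 falls to a single bond. The drawing shows an attack of a carbon radical at the unsubstituted end of an alkene that bears a carbonyl group.

The forecaster reasoned that the isopropyl radical would be nucleophilic because its two methyl groups would donate into the singly occupied orbital. It reasoned that the alkene would be electron-poor because of the lactone carbonyl and the two ester groups nearby. It expected this polar match to lower the barrier through partial charge transfer from the radical to the alkene. The forecaster expected a clearly exothermic step, with the radical on C5 delocalised into the lactone carbonyl. It expected an early transition state with a long forming bond. The forecaster reasoned that attraction between the partners would be partly lost in reaching the aligned geometry. Soft motions of the partners should stiffen at the saddle point, and that should add to the barrier.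

How long are the two bonds in the saddle point? The computation shows a C6-C7 length of 2.35 Å at the transition state, beside C6-C5 of length 1.35 Å in the transition structure. The forecast of 2.33 Å for C6-C7 turned out 0.02 Å too short. For comparison, the pair C5 and C6 shows C6-C5 measuring 1.32 Å at the path's reactant end and a C6-C5 distance of 1.48 Å in the path's last minimum, and the new bond shows C6-C7 at 1.55 Å at the end of the path.

As to the height of the step, counting starts at the partners' complex, in gas-phase free energy (1 atm, 298 K, low modes after Grimme). Both energies and geometries are those of OrbMol v2, which is a neural network potential. This step has a barrier that comes to 4.5 kcal/mol. The blind guess of 6.5 kcal/mol for the barrier came out 2.0 kcal/mol too high. Its balance is a reaction energy that comes to -25.1 kcal/mol from one end of the path to the other. A single arrangement and conformer of the partners was followed, and a lower one is not ruled out. The potential approximates ωB97M-V/def2-TZVPD.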